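Question: for the step `CC(=O)OCC(=O)[N:8]=[S@@:6](C)[CH2:2][C:1](C)=[CH2:7]>>CC(=O)OCC(=O)[N:8]([CH2:7][C:1](C)=[CH2:2])[S:6]C`, which bonds change, in what sequence, and how high is the barrier?

N8 carries an acyl group with an ester further along its chain, and as drawn N8 is doubly bonded to S6. S6 bears a methyl group and the methylene carbon C2. C2 is joined to C1, which carries a methyl group and a double bond to the methylene end C7. The chain from N8 through S6, C2 and C1 thus brings C7 into reach of N8. On the product side, N8 holds the acyl group, S6 and C7, while S6 keeps its methyl group. C7-N8 forms and C2-S6 breaks. C1-C2 rises to a double bond, and C7-C1 and S6-N8 drop to single bonds. As drawn, from left to right, this step is a [2,3] rearrangement of an allyl sulfilimine to an N-allyl sulfenamide.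

The forecaster reasoned that C2-S6 was weak and would stretch readily. The forecaster argued that a strongly exothermic, charge-neutralizing outcome would place the transition state early. It expected the breaking of C2-S6 to run ahead of the making of C7-N8. The forecaster pictured one smooth stage with no intermediate. The forecaster expected a barrier of the height usual for such shifts under mild conditions.

The answer now follows the calculated path from the reactant end toward the product end. Unless something else is named, barriers are counted from the minimum at the reactant end of the path and given in electronic energy, in the gas phase, at B3LYP-D3(BJ)/def2-SVP. By bond order is meant the Wiberg bond order in the IAO basis, by charge the IAO charge.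

Take the pairs C7-N8 and C2-S6 on the climb: 26% into the stretch of the path in which the bonds change, the electronic energy at B3LYP-D3(BJ)/def2-SVP in the gas phase stands at 10.2 kcal/mol above the minimum at the reactant end of the path; C7-N8 is 2.55 Å long (bond order 0.12), C2-S6 is 2.26 Å long (0.54).

Where along the stretch does the transition state lie? The transition state is reached at 44% of the stretch of the path in which the bonds change.

How high is the barrier? The calculation gives a barrier of 22.6 kcal/mol at ωB97M-V/def2-TZVP//B3LYP-D3(BJ)/def2-SVP in the gas phase, in electronic energy, above the minimum at the reactant end of the path, and beside it stands a barrier of 11.8 kcal/mol at B3LYP-D3(BJ)/def2-SVP in the gas phase, in electronic energy, above the minimum at the reactant end of the path. The blind forecast of 20.0 kcal/mol for the barrier in electronic energy above the minimum at the reactant end of the path at B3LYP-D3(BJ)/def2-SVP in the gas phase proved 8.2 kcal/mol too high.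

On the bond orders at that saddle point, the blind forecast that the transition state would be early does not hold: the two forming and breaking bonds have made 41% of their change in bond order at the transition state, on average: by that measure (under 40% early, over 60% late) it is central; where it lies on the way, in per cent of the stretch, is another measure.

Do C7-N8 and C2-S6 change together or one after the other? The blind forecast that C2-S6 would change before C7-N8 along the path holds: along the path C7-N8 lags behind C2-S6. For the breaking bond, C2-S6 has made half of its change by 39% of the stretch of the path in which the bonds change. For the forming bond, C7-N8 has made half of its change by 65% of that stretch.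

The blind forecast that the path would run in one stage holds: the path has a single stage.

Back to C7-N8 and C2-S6 on the far side of the saddle point: 97% into the stretch of the path in which the bonds change, the electronic energy at B3LYP-D3(BJ)/def2-SVP in the gas phase stands at 8.3 kcal/mol below the minimum at the reactant end of the path; C7-N8 is 1.56 Å long (bond order 0.89), C2-S6 is 2.86 Å long (0.04).

From the point at 97% of that stretch the energy has 17.2 kcal/mol yet to fall to the minimum at the product end of the path. The step as a whole comes out with a -25.5 kcal/mol reaction energy at B3LYP-D3(BJ)/def2-SVP in the gas phase, in electronic energy, between the minima at the two ends of the path. The def2-SVP basis is too small for the bonds of oxidised sulfur. On the same geometries the more reliable ωB97M-V/def2-TZVP gives this step a reaction energy of -19.9 kcal/mol.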